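Which bonds change between the two molecules of this step, and what stands at the reacting atoms? The bonds to be made and broken are read off `C[N:4]=[N+:5]=[N-:6].c1coc(C[C:2]#[CH:8])n1>>C[n:4]1[n:5][n:6][c:2](Cc2ncco2)[cH:8]1`: N4-C8 and N6-C2 form, and no bond is drawn as broken. The step drawn here, read from left to right, is a 1,3-dipolar cycloaddition of an azide to an alkyne. The azide `C[N:4]=[N+:5]=[N-:6]` is methyl azide, a chain of three nitrogens, N4, N5 and N6, with the methyl group on N4, a formal positive charge on N5 and a formal negative charge on N6. The alkyne `[CH:8]#[C:2]Cc1ncco1` is terminal: C8 carries its hydrogen, and C2 carries a methylene group that links the triple bond to an oxazole ring at the carbon between the ring oxygen and the ring nitrogen. The new bonds join the methyl-bearing N4 to the hydrogen-bearing C8 and the unsubstituted N6 to the methylene-bearing C2. The product `C[n:4]1[cH:8][c:2](Cc2ncco2)[n:6][n:5]1` is a triazole with five ring atoms and no formal charge, in which C8-C2, drawn triple in the alkyne, and N4-N5 and N5-N6, drawn double in the azide, are ring bonds. Nothing was optimised in a solvent model: the gas-phase geometries are kept, and the energy in such a model is computed on them as they are; as its zero a barrier has the separated molecules; the level is B3LYP-D3(BJ)/def2-SVP throughout, and the kind of energy is electronic. In the gas phase this step's barrier is 13.6 kcal/mol; in a conductor-like polarizable continuum model of toluene it is 14.8 kcal/mol, a shift of +1.2 kcal/mol with the change of medium. Looking at all 486 counted steps of this class, the shifts centre on a median of +1.1 kcal/mol, with eight of ten inside +0.6 kcal/mol to +1.7 kcal/mol; this step is one of the counted; it lies within that span. Turning to a further step of this class, to get the barrier in the conductor-like model of toluene, add 1.1 kcal/mol to the one in the gas phase; the margin on that is 0.6 kcal/mol, the farthest that the span runs from its median; the margin takes up the spread of the shift: how near a continuum model comes to a real solvent is another matter; the margin of this class is larger than half of its median shift (0.6 kcal/mol against 1.1 kcal/mol): in eight of ten counted steps the barrier shifts the same way, by +0.6 kcal/mol at one end and +1.7 kcal/mol at the other. For the step at hand, 13.6 kcal/mol plus 1.1 kcal/mol gives 14.7 kcal/mol, while the conductor-like model of toluene gives 14.8 kcal/mol, so that 0.1 kcal/mol lies between the two, inside the margin; had nothing been added, 1.2 kcal/mol would lie between the two.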